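`N(C(C[N:1]([CH:3]1[CH2:4][CH2:6][CH2:2][CH2:5][CH2:7]1)C(=O)c1ccccc1Cl)=O)c1cc(F)cc(c1)F`

The rings first, then your question about what the saturated one does. A chlorophenyl ring and a difluorophenyl ring sit at the ends of a chain, and a cyclohexane ring hangs from the nitrogen N1 in the middle of that chain. Here is the whole molecule: `N(C(C[N:1]([CH:3]1[CH2:4][CH2:6][CH2:2][CH2:5][CH2:7]1)C(=O)c1ccccc1Cl)=O)c1cc(F)cc(c1)F`. No bond forms or breaks: this is a cyclohexane ring leaving its chair. Start at N1, which has three bonds. One goes to a benzoyl carbonyl, whose ring carries chlorine on the carbon beside the point of attachment. One goes to a methylene group that leads to an amide carbonyl, and that amide nitrogen bears the phenyl ring with its fluorines at both meta positions. The third goes to C3 of the moving loop, C3-C4-C6-C2-C5-C7, which closes through a bond between C7 and C3. C3 is the only ring carbon with a substituent, and its ring neighbours are C4 and C7, while C6, C2 and C5 lie across the ring from the amide nitrogen N1 and carry hydrogens alone. The source of both energies and geometries is the neural network potential OrbMol v2. The drawing leaves some things open. Does N1 start axial or equatorial on C3? What form does the ring reach, and how deep is its pucker along the way? What does the step cost, and does it carry on to the other chair? The chair is the one in which N1 on C3 is equatorial. From the chair the ring moves to a boat-like form. In the chair the ring's puckering amplitude is 0.58 Å, at the saddle point 0.59 Å, in the boat-like form 0.78 Å. The potential was trained to match ωB97M-V in def2-TZVPD. Now take the energies along that same path. Energies are gas-phase electronic energy, measured from the first minimum, if nothing else is said. The ring needs a climb of 10.9 kcal/mol in electronic energy to the saddle point, and the thermal picture gives a free energy barrier of 11.0 kcal/mol at 298 K (low modes after Grimme). One starting conformer lies behind the barrier. The step ends 6.2 kcal/mol above its start in electronic energy. In free energy at 298 K, end minus start is 6.1 kcal/mol. The boat-like form then faces 4.7 kcal/mol in electronic energy for the reverse step. The step stops short of the other chair, which was not calculated.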